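Start with the common partner, `[CH2-:6]/[N+:8](C)=[CH:1]\CC`. C1 carries an ethyl group and a hydrogen, N8 carries a methyl group and the formal positive charge, and C6 is a methylene end with the formal negative charge. Four alkynes stand opposite it: `[CH:3]#[C:2]CO`, `[CH:3]#[C:2]OC`, `[CH:3]#[C:2]c1cccnc1` and `[CH:3]#[C:2]SC`. In each of them C3 is the terminal carbon with its hydrogen, and C2 bears the group that varies.

What happens to such a pair? The hydroxymethyl member shows it as drawn: `CC/[CH:1]=[N+:8](/C)[CH2-:6].OC[C:2]#[CH:3]>>CC[C@@H:1]1[N:8](C)[CH2:6][C:2](CO)=[CH:3]1`. Two bonds form, C1-C3 and C6-C2, and the reacting atoms make a ring of five atoms at the transition state. C1-N8 drops to a single bond. The link between C2 and C3 is drawn triple on the left and double on the right. In the product, C1 is a ring carbon that still bears its ethyl group, N8 keeps its methyl group, and C6 is a ring methylene.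

Where does the variation sit? It sits on C2 itself, the carbon that C6 bonds to, and it stays one bond away from the ring atoms in every member. The members fall into two pairs by the atom attached to C2. In the methoxy member that atom is an oxygen, and in the methylthio member it is a sulfur. In the 3-pyridyl member it is a carbon of the pyridine ring, and in the hydroxymethyl member it is a saturated carbon that carries the hydroxyl group.

What should these groups do to the barrier? The forecaster reasoned that the ylide would be the electron-rich partner and that the barrier would depend mostly on how well the alkyne could accept electron density. The forecaster expected the 3-pyridyl ring to lower the empty orbital of the alkyne. That should give the 3-pyridyl member the lowest barrier of the four. The forecaster judged that sulfur would accept electron density and would be a weak pi donor. That should place the methylthio member second. The forecaster reasoned that the saturated carbon of the hydroxymethyl group would insulate the triple bond. The hydroxymethyl member should then land third. The forecaster reasoned that the oxygen of the methoxy group would act as a strong pi donor, but mistook C2 for the electron-rich end of the triple bond, which with such a donor is the far carbon, C3. On the forecaster's reasoning, the methoxy member should have the highest barrier.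

How high are the barriers? What follows is electronic energy at ωB97M-V/def2-TZVP on geometries from B3LYP-D3(BJ)/def2-SVP in the gas phase wherever nothing else is named, with each barrier counted from the separated molecules. The blind forecast that the barriers would rise in the order the 3-pyridyl member, the methylthio member, the hydroxymethyl member and the methoxy member does not hold: in rising order of the barrier in electronic energy above the separated molecules at ωB97M-V/def2-TZVP//B3LYP-D3(BJ)/def2-SVP in the gas phase: the methylthio member, -1.9 kcal/mol; the hydroxymethyl member, -0.3 kcal/mol; the 3-pyridyl member, 1.1 kcal/mol, and the methoxy member, 1.1 kcal/mol, about the same. The calculation gives a range of 3.0 kcal/mol between the lowest and the highest value of the barrier in electronic energy above the separated molecules at ωB97M-V/def2-TZVP//B3LYP-D3(BJ)/def2-SVP in the gas phase in the series.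

How does the energy of the whole reaction compare from member to member? In the calculation, in rising order of the reaction energy in electronic energy between the separate, relaxed molecules of the two sides at ωB97M-V/def2-TZVP//B3LYP-D3(BJ)/def2-SVP in the gas phase: the methoxy member, -96.5 kcal/mol; the hydroxymethyl member, -87.6 kcal/mol, and the methylthio member, -87.5 kcal/mol, and the 3-pyridyl member, -86.6 kcal/mol, about the same.

The next questions concern the transition state itself. The bond orders are of Wiberg's kind, in the IAO basis and the charges are IAO charges, at B3LYP-D3(BJ)/def2-SVP. How far has the reaction come at that point? The transition state is early in all four members.

How far apart are the atoms of the two forming bonds? Along C1-C3, in rising order of the length of C1-C3 at the transition state: the 3-pyridyl member, 2.41 Å; the methylthio member, 2.49 Å, and the hydroxymethyl member, 2.50 Å, about the same; the methoxy member, 2.76 Å. At C6-C2, the other forming bond, in rising order of the length of C6-C2 at the transition state: the methoxy member, 2.45 Å; the hydroxymethyl member, 2.55 Å; the methylthio member, 2.64 Å; the 3-pyridyl member, 2.68 Å. Measured by progress, at the transition state of the methoxy member, C6-C2 and C1-C3 are about equally far along, and at the transition state of the hydroxymethyl member, C1-C3 and C6-C2 are about equally far along.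

What remains is the charge on the two alkyne carbons, one atom at a time. At the terminal carbon, in rising order of the charge on C3 at the transition state: the methoxy member, -0.38 e; the methylthio member, -0.29 e, and the hydroxymethyl member, -0.27 e, about the same; the 3-pyridyl member, -0.24 e. At the carbon that bears the varied group, in rising order of the charge on C2 at the transition state: the methylthio member, -0.24 e; the hydroxymethyl member, -0.09 e, and the 3-pyridyl member, -0.07 e, about the same; the methoxy member, 0.12 e.

Does the charge on C2 at the transition state go along with the barrier?

Among the four members, in every pair that differs in both, the lower barrier in electronic energy above the separated molecules at ωB97M-V/def2-TZVP//B3LYP-D3(BJ)/def2-SVP in the gas phase goes with the more negative charge on C2 at the transition state; in one further pair the barrier differs though that charge does not.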